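`CO[c:7]1[cH:4][cH:3]c(=O)o[cH:2]1.c1csc([C:6]#[CH:1])c1`

In the ring of the pyrone, C7 carries the methoxy group and is bonded to both C2 and C4. C2 stands next to the ring oxygen, and C3 stands next to the ring carbonyl carbon. In the alkyne, C6 carries the thienyl group, and C1 is the terminal carbon with its hydrogen. The step is drawn as `CO[c:7]1[cH:4][cH:3]c(=O)o[cH:2]1.c1csc([C:6]#[CH:1])c1>>CO[C:7]1=[CH:4][C@H:3]2C(=O)O[C@@H:2]1[C:6](c1cccs1)=[CH:1]2`. As drawn, from left to right, this step is a Diels-Alder reaction of a 2-pyrone with an alkyne. Two bonds form, C3-C1 and C2-C6, and C4-C7 rises to a double bond, while C1-C6 drops from a triple to a double bond and C2-C7 and C3-C4 drop to single bonds.

The forecaster reasoned that the two new bonds would arise in a single event with no intermediate, so the path should run in one stage. The forecaster expected C3-C1 to be further advanced than C2-C6, because the terminal C1 should be open to attack while the thienyl-bearing C6 should be the more substituted end. The forecaster reasoned that an alkyne should be a poorer partner than an alkene, and it expected the pyrone's loss of delocalisation to weigh on the barrier. The forecaster thought the same loss, with the pyramidalising of the ring termini, would place the transition state near the middle of the path.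

Two conventions apply from here on. Energies are given in electronic energy at B3LYP-D3(BJ)/def2-SVP in the gas phase, unless something else is named, and a barrier is counted from the complex of the two partners. By bond order is meant the Wiberg bond order in the IAO basis.

On the climb, the atoms to watch are C3, C1, C2 and C6: at 24% of the stretch of the path in which the bonds change the electronic energy at B3LYP-D3(BJ)/def2-SVP in the gas phase is 21.9 kcal/mol above the complex of the two partners, with C3-C1 at 2.36 Å (bond order 0.17), C2-C6 at 2.46 Å (0.15). Where in this stretch does the transition state lie? The transition state comes at 39% of the stretch of the path in which the bonds change. The blind forecast that the transition state would be central does not hold: the two forming bonds have made 32% of their change in bond order at the transition state, on average: by that measure (under 40% early, over 60% late) it is early; where it lies on the way, in per cent of the stretch, is another measure.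

Do C3-C1 and C2-C6 change together or one after the other? The blind forecast that C3-C1 would change before C2-C6 along the path does not hold: along the path C3-C1 and C2-C6 change together. C3-C1 and C2-C6 are about equally far along at the transition state. In the calculation, C3-C1 reaches half of its change at 50% of the stretch of the path in which the bonds change, while C2-C6 reaches half of its change at 53% of that stretch. As for the form of the profile, the blind forecast that the path would run in one stage holds: the path has a single stage.

How high is the barrier? The calculation arrives at a barrier in electronic energy above the complex of the two partners at ωB97M-V/def2-TZVP//B3LYP-D3(BJ)/def2-SVP in the gas phase that comes to 26.6 kcal/mol. Beside it stands a barrier in electronic energy above the complex of the two partners at B3LYP-D3(BJ)/def2-SVP in the gas phase that comes to 24.3 kcal/mol. The blind forecast of 27.0 kcal/mol for the barrier in electronic energy above the complex of the two partners at B3LYP-D3(BJ)/def2-SVP in the gas phase came out 2.7 kcal/mol too high.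

On the descent, C3-C1 and C2-C6 are again the bonds to read: at 98% of the stretch of the path in which the bonds change the electronic energy at B3LYP-D3(BJ)/def2-SVP in the gas phase is 20.2 kcal/mol below the complex of the two partners, with C3-C1 at 1.62 Å (bond order 0.94), C2-C6 at 1.63 Å (0.91). The point at 98% of that stretch is not the path's end: its energy stands 15.8 kcal/mol above the minimum at the product end of the path. The whole step carries a reaction energy of -36.0 kcal/mol in electronic energy between the minima at the two ends of the path at B3LYP-D3(BJ)/def2-SVP in the gas phase.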